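On seeing `Cc1ccc(S(=O)(=O)N=[S@@](C)(=O)Cc2s[c:9]([Cl:3])nc2C)cc1.c1(cc[c:4]([O-:6])cc1)F>>Cc1ccc(S(=O)(=O)N=[S@@](C)(=O)Cc2s[c:9]([O:6][c:4]3ccc(F)cc3)nc2C)cc1.[Cl-:3]`, the forecaster reasoned that the ring nitrogen could take up the negative charge as C9 became tetrahedral. The change drawn is an attack of an anion at an aromatic carbon that bears a halogen.

What do the structures themselves establish? C9 stands in a five-membered ring, bonded to sulfur, to nitrogen and to Cl3. O6 carries the formal negative charge of the 4-fluorophenoxide. In the product O6 is bonded to both C9 and C4, and Cl3 has left as chloride. C9-O6 forms and C9-Cl3 breaks.

What can be inferred beyond that? The forecaster judged that an adduct with only one ring nitrogen in a five-membered ring should have poor stability. Chloride was thought to be a good leaving group. The forecaster expected a single barrier, with a transition state close to the would-be adduct.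

How high should that barrier be? In the gas phase the anion should be reactive, but the forecaster thought of it as a delocalised, weak nucleophile. The partners should also be well bound before attack, with the oxygen anion near the acidic hydrogens beside the sulfur centre. Giving up that binding to reach C9 would add to the barrier.

What of the two changing bonds? C9-O6 should be well formed at the transition state, and it should stay clearly longer than a normal bond. C9-Cl3 should be stretched as well, since chloride would depart as charge built up on the ring.

Each of these points needs a number. Both geometries and energies were computed with a neural network potential named OrbMol v2. Energies are gas-phase electronic energy, measured from the complex of the two partners.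

How large is the barrier, then? The calculation yields a 10.6 kcal/mol barrier. The blind guess of 17.0 kcal/mol for the barrier came out 6.4 kcal/mol too high. The start is one located arrangement of the partners, in one conformer, which need not be the lowest.

What separates the two sides in energy? Computed for this step is a reaction energy that comes to -18.2 kcal/mol between the path's two minima, where the products remain together as one complex.

Next comes the state of the bonds, and two terms need defining. Bond orders (Wiberg) and charges are those of GFN2-xTB.

Has charge moved between the partners? The substrate has taken up electron density at the transition state, and the 4-fluorophenoxide has given up electron density at the saddle point.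

The other bond at the oxygen needs checking too, and the computed structure has a bond order of 1.23 for C4-O6 at the transition state. The new bond comes next, with a bond order of 0.41 for C9-O6. For its length, the reference is a C9-O6 distance of 1.36 Å at the product end of the path, and the optimised structure has C9-O6 of length 1.87 Å in the transition state. The guess of 1.85 Å for C9-O6 ended up 0.02 Å too short.

The bond to chlorine remains to be checked, with a bond order of 0.94 for C9-Cl3. Its length is given by a C9-Cl3 distance of 1.71 Å at the reactant end, set beside C9-Cl3 of length 1.77 Å in the transition state. The forecast of 2.10 Å for C9-Cl3 turned out 0.33 Å too long. The potential aims to copy ωB97M-V in def2-TZVPD. One shift fitted to DFT on related steps lowered the energy of the saddle point by three tenths of a kcal/mol.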